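Let us stand at the board with what the forecaster has: the structures, the bonds that change, the level, the medium and the question asked. It has no number from the calculation. Here is the reaction as drawn: `CC(C)C[N:3]1[C@@H](C2NCCN=2)CN(CC1)CC(C)C.[CH3:2][Br:7]>>CC(C)CN1CC[N@@+:3](CC(C)C)([CH3:2])[C@@H](C2=NCCN2)C1.[Br-:7]`. As drawn, the step is a displacement of halide from an alkyl halide by a tertiary amine. On the left stand the substrate and the bromomethane; on the right stand the methylated cation and bromide. At the labelled atoms, N3-C2 forms and C2-Br7 breaks, and N3 carries the positive charge in the product.

Now we follow the forecaster's thinking. The forecaster reasoned that two neutral partners become an ion pair here, and it expected that separation of charge to raise the barrier. It thought bromide a good leaving group and the methyl carbon open to attack; both should help. The forecaster argued that a fourth group on N3 should force the isobutyl group and the ring carbons closer together, and it expected a cost in energy from that. It reasoned that the amidine hydrogen of the neighbouring ring should ease the loss of bromide. It expected only part of that help to count, since some of the contact should be present in the reactants as well. The forecaster concluded with one value for the barrier from this balance.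

It expected C2-Br7 to be stretched clearly past a normal bond. It expected N3-C2 to be clearly longer than a finished bond. The forecaster thought that the groups on N3 should keep that distance from shrinking much. It reasoned that the need to separate charge should make the transition state late.

Now we turn to the calculation. The structures and energies stem from a neural network potential, OrbMol v2. Barriers count from the complex of both partners, as gas-phase electronic energy, if nothing else is said. For the height of the climb, the computation returns a 24.6 kcal/mol barrier. The blind forecast of 20.0 kcal/mol for the barrier ended up 4.6 kcal/mol too low. The barrier rests on one initial conformer.

Next we look inside the saddle point. GFN2-xTB supplied both the charges and the Wiberg bond orders. With that on the board, we read an N3-C2 bond order of 0.39 in the transition state and a C2-Br7 bond order of 0.54. As for the two partners, the substrate has given up charge at the saddle point, and the bromomethane has taken up charge at the saddle point.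

Now the distances. As reference lengths we write down C2-Br7 at 1.94 Å at the path's reactant end and N3-C2 at 1.50 Å at the product end. For the forming bond, the computed saddle point shows N3-C2 of length 1.97 Å in the transition structure. The forecast of 2.08 Å for N3-C2 ended up 0.11 Å too long. For the breaking bond, the same picture has C2-Br7 at 2.48 Å in the transition state. The forecast of 2.48 Å for C2-Br7 came out right to the printed digit. The potential stands in for ωB97M-V/def2-TZVPD.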